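Which bonds have to be made and which broken in `[BH3-:6][NH3+:5].COC[C:2](c1ccccc1)=[O:4]>>[BH2:6][NH2:5].COC[C@@H:2](c1ccccc1)[OH:4]`? As drawn, from left to right, this step is a transfer of two hydrogens from an amine borane to a carbonyl group. You make two bonds, H5-O4 and H6-C2, and you break two, H5-N5 and B6-H6. What stands on the left? The amine borane `[BH3-:6][NH3+:5]` has B6 joined to N5, with three hydrogens on each of these atoms: H6 is one of those on B6, and H5 is one of those on N5. B6 carries a formal negative charge and N5 a formal positive charge. Its partner, `COC[C:2](=[O:4])c1ccccc1`, is a ketone: C2 bears a phenyl ring and a methoxymethyl group, and C2-O4 is the carbon-oxygen double bond. And what stands on the right? H6 passes from B6 to C2, and H5 passes from N5 to O4. C2-O4 drops to a single bond. You get the alcohol `COC[C@H:2]([OH:4])c1ccccc1`, in which C2 bears the former H6, the hydroxyl group made of O4 and the former H5, the phenyl ring and the methoxymethyl group, four different groups drawn in one definite configuration. In the other product, `[BH2:6][NH2:5]`, two hydrogens remain on B6 and two on N5, and neither atom carries a formal charge. A reaction energy is the difference between the separate, relaxed molecules of the two sides; the geometries come from B3LYP-D3(BJ)/def2-SVP and stay the same at both levels; the comparison is of electronic energies in the gas phase. This step's reaction energy is -23.4 kcal/mol at M06-2X/def2-TZVP and -21.3 kcal/mol at ωB97M-V/def2-TZVP; the shift is +2.1 kcal/mol. Within the class, over 296 counted steps, the shift has a median of +2.3 kcal/mol, eight of ten from +2.0 kcal/mol to +2.7 kcal/mol; this step, one of those counted, lies inside that span. On a further step of the class, add 2.3 kcal/mol to its reaction energy at M06-2X/def2-TZVP to estimate the one at ωB97M-V/def2-TZVP, usually to within 0.4 kcal/mol, as far as that span reaches from the median; such a margin covers the move from one level to the other and says nothing of the error left at the second. Applied to this step, the rule turns -23.4 kcal/mol into -21.1 kcal/mol (plus 2.3 kcal/mol); the calculation at ωB97M-V/def2-TZVP has -21.3 kcal/mol, 0.2 kcal/mol away, inside the margin.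

How often such an estimate holds was counted on some computed cases of the class; for further cases it may hold less often.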